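`CC/[CH:7]=[N+:2](/C)[O-:9].CS(=O)(=O)/[CH:4]=[CH:3]/C`

Two bonds have to be made, C7-C4 and O9-C3, in the step `CC/[CH:7]=[N+:2](/C)[O-:9].CS(=O)(=O)/[CH:4]=[CH:3]/C>>CC[C@H:7]1[N:2](C)[O:9][C@@H:3](C)[C@@H:4]1S(C)(=O)=O`. C7-N2 drops to a single bond, and C4-C3 drops to a single bond.

Start from the left side. In the nitrone `CC/[CH:7]=[N+:2](/C)[O-:9]`, C7 carries an ethyl group and a hydrogen and is double-bonded to N2. N2 carries a methyl group and a formal positive charge, and O9 is bonded to N2 with a formal negative charge. The alkene `CS(=O)(=O)/[CH:4]=[CH:3]/C` has its double bond between C4 and C3. C4 bears the methylsulfonyl group, and C3 bears a methyl group. The new bonds tie the two ends of the chain C7, N2, O9 to the two alkene carbons: C7 goes to C4, and O9 goes to C3.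

The drawn product `CC[C@@H:7]1[C@@H:4](S(C)(=O)=O)[C@H:3](C)[O:9][N:2]1C` holds a five-membered ring with three carbons, one nitrogen and one oxygen. On that ring the ethyl group stands on C7, a methyl group on N2, the methylsulfonyl group on C4 and a methyl group on C3.

The step drawn here, read from left to right, is a 1,3-dipolar cycloaddition of a nitrone to an alkene.

The path runs in one stage. The transition state of this path is endo, with the methylsulfonyl group as the reference group.

Now the energies and the bond orders come in. Throughout, energies are given in electronic energy at B3LYP-D3(BJ)/def2-SVP in the gas phase and a barrier is counted from the complex of the two partners, unless something else is named. In the same way, by bond order is meant the Wiberg bond order in the IAO basis, by charge the IAO charge.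

What distances part C7 from C4 and O9 from C3 along the path? The point at 27% of the stretch of the path in which the bonds change has an electronic energy at B3LYP-D3(BJ)/def2-SVP in the gas phase of 7.9 kcal/mol above the complex of the two partners, with 2.58 Å for C7-C4 (bond order 0.11), 2.27 Å for O9-C3 (0.17).

Where does the transition state lie? The transition state lies at 56% of the stretch of the path in which the bonds change.

How high does the path climb at that place? The climb comes out as a barrier of 12.8 kcal/mol at B3LYP-D3(BJ)/def2-SVP in the gas phase, in electronic energy, above the complex of the two partners. Beside it stands a barrier of 15.3 kcal/mol at ωB97M-V/def2-TZVP//B3LYP-D3(BJ)/def2-SVP in the gas phase, in electronic energy, above the complex of the two partners.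

How far have the two forming bonds come at the transition state? The two forming bonds have made 41% of their change in bond order at the transition state, on average: by that measure (under 40% early, over 60% late) it is central; where it lies on the way, in per cent of the stretch, is another measure.

What separates C7 from C4 and O9 from C3 at that same place? The point at 56% of the stretch of the path in which the bonds change has an electronic energy at B3LYP-D3(BJ)/def2-SVP in the gas phase of 12.8 kcal/mol above the complex of the two partners, with 2.22 Å for C7-C4 (bond order 0.37), 1.96 Å for O9-C3 (0.44).

The point at 56% of that stretch is not the path's end: its energy stands 31.9 kcal/mol above the minimum at the product end of the path. The calculation gives a reaction energy of -19.1 kcal/mol at B3LYP-D3(BJ)/def2-SVP in the gas phase, in electronic energy, between the minima at the two ends of the path.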